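The question: what does the step `CC(=O)N(C)[C:4]1=[C:3](C)[CH2:5][N:1]=[N:9][CH2:6]1>>CC(=O)N(C)[C:4]([C:3](C)=[CH2:5])=[CH2:6].[N:1]#[N:9]` do to its bonds, and what barrier does the calculation give it?

In the reactant `CC(=O)N(C)[C:4]1=[C:3](C)[CH2:5][N:1]=[N:9][CH2:6]1`, C3 carries a methyl group, and C4 carries an amide nitrogen that bears a methyl group and an acetyl group. C3 and C4 are joined by a carbon-carbon double bond. C5 stands on C3 and C6 stands on C4; these are two methylene carbons with no substituent beyond their hydrogens. C5 is bonded to N1, C6 is bonded to N9, and N1 and N9 are joined by a nitrogen-nitrogen double bond. The ring as drawn has six members, four carbons and two nitrogens. No atom carries a formal charge in any of the three species.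

The step drawn here, read from left to right, is a retro-Diels-Alder loss of dinitrogen from a 3,6-dihydropyridazine to a diene.

Two bonds break, C5-N1 and C6-N9, and the ring opens at both places. N1 and N9 stay bonded to each other. N9-N1 rises to a triple bond, and this unit leaves as dinitrogen, `N#N`. C5-C3 rises to a double bond. C4-C6 rises to a double bond. C3-C4 drops to a single bond. The carbon part is now the open-chain diene `[CH2:5]=[C:3](C)[C:4](=[CH2:6])N(C)C(C)=O`, with C5 and C6 as its two methylene ends, the methyl group on C3 and the amide nitrogen on C4. The amide nitrogen keeps its methyl group and its acetyl group, and no bond to hydrogen changes anywhere in the step.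

Electronic energies in the gas phase, barriers from the reactant at its lowest located minimum; both levels on geometries from B3LYP-D3(BJ)/def2-SVP.

This step's barrier reads 11.9 kcal/mol at B3LYP/def2-SVP and 11.3 kcal/mol at B3LYP-D3(BJ)/def2-SVP, a move by -0.6 kcal/mol.

That move has a median of -0.2 kcal/mol in its class (326 steps computed alike) and runs from -0.8 kcal/mol to +0.4 kcal/mol in eight of ten: this step lies inside that span.

Between B3LYP/def2-SVP and B3LYP-D3(BJ)/def2-SVP the class's median move is small, -0.2 kcal/mol: on a next step of this class computed alike it is the allowance that counts: 0.6 kcal/mol around the barrier at B3LYP/def2-SVP with the median added, as in eight of ten or more of these steps.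

For this step too the sum came within the allowance: 11.7 kcal/mol, 0.4 kcal/mol from its barrier at B3LYP-D3(BJ)/def2-SVP.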